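Which bonds does the step `C[c:2]1[n:7][n:3][cH:5][n:9][n:11]1.CO[C:10]#[C:8]C>>CO[C:10]1=[C:8](C)[C@@H:5]2[N:3]=[N:7][C@@:2]1(C)[N:11]=[N:9]2` make and break, and where does its barrier stand among the steps of its class? As drawn, from left to right, this step is a Diels-Alder reaction of an azine with an alkyne. Two bonds have to be made, C2-C10 and C5-C8, and none has to be broken outright. The azine `C[c:2]1[n:7][n:3][cH:5][n:9][n:11]1` is a six-membered ring of four nitrogen atoms and two carbon atoms. C2 carries a methyl group and is joined to N7 and N11; C5, opposite it in the ring, carries a hydrogen and is joined to N3 and N9. The alkyne `C[C:8]#[C:10]OC` has a methoxy group on C10 and a methyl group on C8. C10 bonds to C2 and C8 bonds to C5. C2-N7, C2-N11, N3-C5 and N9-C5 each drop to a single bond. The product `CO[C:10]1=[C:8](C)[C@H:5]2[N:9]=[N:11][C@:2]1(C)[N:7]=[N:3]2` is bicyclic: its bridgeheads C2 and C5 are linked by three two-atom bridges, N7-N3 and N11-N9, each now a double bond, and C10-C8, a double bond in place of the triple bond, still bearing the methoxy and methyl groups. Geometries from B3LYP-D3(BJ)/def2-SVP; on them electronic energies in the gas phase, barriers from the separated molecules. From B3LYP/def2-SVP to B3LYP-D3(BJ)/def2-SVP this step's barrier goes from 22.9 kcal/mol to 13.1 kcal/mol: by -9.8 kcal/mol. The 182 steps of its class computed alike show -9.1 kcal/mol in the median for that change, eight of ten between -10.9 kcal/mol and -7.2 kcal/mol: this step lies inside that span. On a next step computed alike the B3LYP/def2-SVP barrier and the class's median together estimate the barrier that B3LYP-D3(BJ)/def2-SVP would give, allowance 1.9 kcal/mol: eight of ten or more of the steps counted came within the allowance. This step's own barriers, 22.9 kcal/mol at B3LYP/def2-SVP and 13.1 kcal/mol at B3LYP-D3(BJ)/def2-SVP, differ by 9.8 kcal/mol; the sum with the median is 13.8 kcal/mol, 0.7 kcal/mol the distance left: within the allowance. The 182 steps counted include this step.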